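`COC(OC)[N+:8]([B-:5](F)(F)[CH2:7][CH:3]=[CH2:6])=[CH2:2]>>COC(OC)[N:8]([B:5](F)F)[CH2:2][CH2:6][CH:3]=[CH2:7]`

`COC(=O)C[N+:8]([B-:5](F)(F)[CH2:7][CH:3]=[CH2:6])=[CH2:2]>>COC(=O)C[N:8]([B:5](F)F)[CH2:2][CH2:6][CH:3]=[CH2:7]`

Taken from left to right as drawn, each of the two reactions is a transfer of the allyl group from boron to the imine carbon within the adduct of an allylborane with an imine, over a ring of six, giving an aminoborane.

The left-hand side of both reactions holds the same core. N8, with a positive formal charge, is double-bonded to the methylene carbon C2 and singly bonded to B5, which has a negative formal charge and carries two fluorines and an allyl chain running C7, C3, C6, with its double bond between C3 and C6. The right-hand side of both is a neutral molecule: N8 stands bonded to C2 and to a difluoroboron centre B5, and C2 opens a four-carbon chain ending in the double bond between C3 and C7. The bond C6-C2 is new on the right-hand side, and C7-B5 is gone. C3-C7 rises to a double bond, C6-C3 drops to a single bond, and N8-C2 drops to a single bond as well. The one group that is changed stands on N8 on both sides, and N8 is itself an atom whose bonds change. In the dimethoxymethyl member, N8 bears a carbon carrying two methoxy groups. In the (methoxycarbonyl)methyl member, N8 bears a methylene carbon carrying the ester group. On each side, the carbon that attaches the group lies two bonds from C2 and two bonds from B5.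

The level B3LYP-D3(BJ)/def2-SVP and the gas phase are common to the four reaction energies; both reaction energies are defined alike: the difference between the reactant and the product, each at its lowest located minimum, with the left-hand side subtracted; the four numbers rest on the structures optimised at B3LYP-D3(BJ)/def2-SVP, on which the harmonic frequencies are computed at the same level; reaction energies are ranked with their signs, the more negative being the lower, and not ranked at 1.0 kcal/mol or less apart; the zero-point-corrected energy of a molecule is its electronic energy together with what its harmonic vibrations hold at absolute zero.

The dimethoxymethyl member's reaction energy in electronic energy amounts to -27.6 kcal/mol, the (methoxycarbonyl)methyl member's to -25.7 kcal/mol; the two differ by 1.9 kcal/mol, with the dimethoxymethyl member the lower.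

The reaction energies in the zero-point-corrected energy are -25.7 kcal/mol (the dimethoxymethyl member) and -24.0 kcal/mol (the (methoxycarbonyl)methyl member): the dimethoxymethyl member is lower in reaction energy by 1.7 kcal/mol.

Run the (methoxycarbonyl)methyl member's reaction forwards and the dimethoxymethyl member's backwards, on paper: the energy of that exchange is the (methoxycarbonyl)methyl member's reaction energy less the dimethoxymethyl member's.

Between electronic energy and the zero-point-corrected energy the shifts in reaction energy are +1.9 kcal/mol for the dimethoxymethyl member, +1.7 kcal/mol for the (methoxycarbonyl)methyl member; the difference was +1.9 kcal/mol and becomes +1.7 kcal/mol: a change of 0.2 kcal/mol.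

From 134 reactions of this class 182 pairs were formed and counted: the median shift of a reaction energy is 1.8 kcal/mol in size, the median change of a difference 0.1 kcal/mol; eight in ten differences change by 0.2 kcal/mol or less; for the 102 pairs that can be ranked in electronic energy, the ranking in the zero-point-corrected energy is the same in 97, reversed in none and too close to call in 5; this pair is one of the pairs counted for the class.

If a pair is a new one of this class, no correction is applied: the difference in electronic energy is taken over in the zero-point-corrected energy, and eight times out of ten that misses by 0.2 kcal/mol or less; of the 102 ranked pairs the ranking survives in 97; for a single reaction energy the median shift is 1.8 kcal/mol: at least twice a difference's 0.1 kcal/mol; the counts compare one setting with the other and give no verdict on the harmonic treatment.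

This pair's own difference changes by 0.2 kcal/mol between the two settings, within the rule's 0.2 kcal/mol; the dimethoxymethyl member stays the lower member, in electronic energy and in the zero-point-corrected energy.

How often such an estimate holds was counted on some computed cases of the class; for further cases it may hold less often.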